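`FC(F)(F)C[C:2](CC(F)(F)F)=[O+:4][O-:6].C[SH:7]`

The central carbon C2 of the left-hand molecule bears two methylene groups, each capped by a trifluoromethyl group, and carries no hydrogen; it is double-bonded to O4, which is drawn with a formal positive charge and is joined to O6, drawn with a formal negative charge. On the other side stands a small thiol, with a methyl group and H7 on its sulfur atom S7. The reaction as drawn is `FC(F)(F)C[C:2](CC(F)(F)F)=[O+:4][O-:6].C[SH:7]>>C[S:7][C:2](CC(F)(F)F)(CC(F)(F)F)[O:4][OH:6]`. As drawn, from left to right, this step is an addition of the S-H bond of a single thiol molecule across a carbonyl oxide, computed in the gas phase. Partner A is `[O-:6][O+:4]=[C:2](CC(F)(F)F)CC(F)(F)F`, which bears C2, O4 and O6, and partner B is `C[SH:7]`, which bears H7 and S7.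

Reading the two sides against each other gives the bond changes: C2-S7 forms, O6-H7 forms and S7-H7 breaks, and C2-O4 drops to a single bond. The trifluoromethyl groups stand one carbon away from C2 and take part in none of these changes. Several questions are open at this stage. How close has sulfur come to C2 at the saddle point, and how far has H7 moved away from S7 towards O6? Do the two bonds to H7 change as a pair? Which partner gives electrons to the other, and what does the bending of each partner cost?

The optimised saddle point has C2-S7 at 2.59 Å and O6-H7 at 1.55 Å and S7-H7 at 1.46 Å at the transition state. For comparison, the breaking bond starts from S7-H7 at 1.36 Å at the reactant end of the path, and the forming bonds end with C2-S7 at 1.88 Å at the product end of the path and O6-H7 at 0.98 Å. Bond orders are Wiberg bond orders in the IAO basis and charges are IAO charges, at B3LYP-D3(BJ)/def2-SVP. How far has each bond come along its own course? C2-S7 has covered 33% of the way to its product bond order at the transition state, O6-H7 has covered 23% of the way to its product bond order, and S7-H7 has covered 22% of the way to its product bond order. On average the three forming and breaking bonds stand at 26% of their change in bond order, and the saddle point is early. For the pair of bonds at H7, along the path O6-H7 and S7-H7 change together, and the path has a single stage.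

Next comes the direction of electron flow between the partners. In the calculation, partner B has given up 0.10 e of charge at the transition state, and partner A has taken up 0.10 e of charge at the transition state. On the sulfur atom itself, the charges are -0.09 e on S7 at the reactant end of the path and -0.03 e on S7 at the transition state.

The remaining questions concern energies. Here the level is ωB97M-V/def2-TZVP//B3LYP-D3(BJ)/def2-SVP in the gas phase, energies are told in electronic energy with zero-point energy and a barrier is measured from the complex of the two partners, save where something else is named. Among the frontier orbitals, the gap from the HOMO of partner B to the LUMO of partner A at B3LYP-D3(BJ)/def2-SVP, 3.5 eV, is smaller than the gap from the HOMO of partner A to the LUMO of partner B at B3LYP-D3(BJ)/def2-SVP, 7.8 eV. Bending each partner into its shape at the saddle point carries a price: the electronic distortion energy of partner B at B3LYP-D3(BJ)/def2-SVP in the gas phase, 2.8 kcal/mol, is smaller than that of partner A, 11.4 kcal/mol. Opposite this price stands an electronic interaction energy of -20.6 kcal/mol between the two distorted partners at the transition state at B3LYP-D3(BJ)/def2-SVP in the gas phase. How high is the climb from the complex? The computed path has a barrier of 6.0 kcal/mol above the complex of the two partners, in electronic energy with zero-point energy at ωB97M-V/def2-TZVP//B3LYP-D3(BJ)/def2-SVP in the gas phase. Where does the step end, once the hydroperoxide group on C2 stands complete beside the new sulfur substituent? The step closes with a -33.5 kcal/mol reaction energy between the minima at the two ends of the path, in electronic energy with zero-point energy at ωB97M-V/def2-TZVP//B3LYP-D3(BJ)/def2-SVP in the gas phase.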